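I start with what the forecaster could see. It had the two drawn molecules, the list of bonds that change, and the method to be used. It had no energy, no length, no bond order. Let me put the same drawings in front of me. The whole step is `[H]/[N:2]=[C:6](\C)N.N[CH:9]=[O:7]>>C[C@:6]1(N)[NH:2][O:7][C@@H:9]1N`. For names, partner A is `[H]/[N:2]=[C:6](\C)N`, which bears N2 and C6, and partner B is `N[CH:9]=[O:7]`, which bears O7 and C9.

What do the drawings say? C6 carries a methyl group and an amino group, and it is doubly bonded to N2. C9 carries an amino group and a hydrogen, and it is doubly bonded to O7. In the product these four atoms make one small ring. C6-C9 forms. N2-O7 forms. C6-N2 drops to a single bond. C9-O7 drops to a single bond. Nothing breaks outright. I note one more thing given from the start: at the saddle point the reacting atoms form a ring of four atoms.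

Now the forecast, step by step. The forecaster reasoned that two double bonds would have to meet face to face in a nearly rectangular arrangement. It thought that such an approach should be electronically unfavourable for a thermal reaction. The forecaster judged C6 and C9 to be the two electrophilic ends, and it judged N2 and O7 to be the two nucleophilic ends. The forecaster argued that the new bonds would join like with like, so that no helpful shift of charge should ease the climb. From this it expected a barrier above what ordinary pericyclic steps need. The forecaster pictured a product with a weak nitrogen-oxygen bond in a small ring, and it reasoned that the step should be thermoneutral or cost energy. The transition state was therefore expected to look like the product, and the forecaster called it late. On the lengths, the forecaster expected both new contacts to be within bonding reach yet short of their final values. It guessed that the substituents at C6 would hold the carbon-carbon contact back, so that N2-O7 should be the closer of the two contacts.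

That is the forecast. Now I go through the computed results, one question at a time.

Geometry comes before energy. I look at the carbon-carbon contact. The optimised saddle point has C6-C9 measuring 1.78 Å at the transition state. The forecast of 2.00 Å for C6-C9 came out 0.22 Å too long. For scale, the path ends with C6-C9 measuring 1.56 Å at the product end of the path.

Then the nitrogen-oxygen contact. Here the same structure shows N2-O7 measuring 2.01 Å at the transition state. On this distance, the forecast of 1.85 Å for N2-O7 came out 0.16 Å too short. The guess that N2-O7 would be the closer of the two contacts does not hold: C6-C9 is the closer one at the transition state. The finished ring has N2-O7 measuring 1.48 Å at the product end of the path.

How far along are the bonds? I need a convention before I quote anything: the bond orders are of Wiberg's kind, in the IAO basis and the charges are IAO charges. With that fixed, C6-C9 has covered 62% of the way to its product bond order at the transition state, and N2-O7 has covered 51% of the way to its product bond order. Averaged, the two forming bonds have made 56% of their change in bond order on average. The two old double bonds are also on the move, with a bond order of 1.21 for C6-N2 and a bond order of 1.15 for C9-O7. As to where the saddle point lies on the path, the blind forecast that the transition state would be late does not hold: the saddle point is central.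

What does it cost to reach this geometry? Another convention is due: unless something else is named, an energy here is an electronic energy at B3LYP-D3(BJ)/def2-SVP in the gas phase, and a barrier is counted from the separated molecules. I split the cost between the molecules. Bending the amidine side into shape takes an electronic distortion energy of partner A of 27.6 kcal/mol at B3LYP-D3(BJ)/def2-SVP in the gas phase. The formamide side takes an electronic distortion energy of partner B of 32.5 kcal/mol at B3LYP-D3(BJ)/def2-SVP in the gas phase. Between the bent pieces the calculation finds an electronic interaction energy of 32.9 kcal/mol between the two distorted partners at the transition state at B3LYP-D3(BJ)/def2-SVP in the gas phase. Charge moves as follows: partner A has given up 0.04 e of charge at the transition state.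

Last, the height itself. The climb comes out as a barrier of 93.1 kcal/mol in electronic energy above the separated molecules at B3LYP-D3(BJ)/def2-SVP in the gas phase. Against that figure, the blind forecast of 52.0 kcal/mol for the barrier in electronic energy above the separated molecules at B3LYP-D3(BJ)/def2-SVP in the gas phase came out 41.1 kcal/mol too low.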